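`[Pd+:1](<-[OH:2][B-:6](O)(O)[c:5]1sccc1)([c:4]1c2c(cc(S(=O)(N[C@H]3CCN(C3=O)Cc3cc4cc[nH]cc-4n3)=O)s2)ccn1)<-[P:3](C(C)C)(C(C)C)C(C)C`

The phosphine on Pd1 stays. The fused aryl ring at C4 stays, with its sulfonamide arm. The thiophene ring and the hydroxyl groups on B6 stay as well. Only the place of C5 is at stake.

`[Pd+:1](<-[OH:2][B-:6](O)(O)[c:5]1sccc1)([c:4]1c2c(cc(S(=O)(N[C@H]3CCN(C3=O)Cc3cc4cc[nH]cc-4n3)=O)s2)ccn1)<-[P:3](C(C)C)(C(C)C)C(C)C>>[Pd:1](<-[P:3](C(C)C)(C(C)C)C(C)C)([c:4]1c2c(cc(S(=O)(N[C@H]3CCN(Cc4cc5cc[nH]cc-5n4)C3=O)=O)s2)ccn1)(<-[OH:2][B:6](O)O)[c:5]1sccc1`

I read the metal first. P3 belongs to triisopropylphosphine. C4 is an aryl carbon beside the ring nitrogen, held directly by Pd1. O2 is a hydroxyl oxygen that gives its electrons to Pd1 and also holds B6. Boron carries a negative charge, and the metal a positive one. At the start C5 is bound to B6 and already reaches the fourth site on Pd1. I count a four-membered ring of Pd1, O2, B6 and C5. What happens here is an aryl transfer from boron to palladium (a transmetalation). At the end, B6 holds its hydroxyl oxygens alone. The source of the geometries and energies is the neural network potential OrbMol v2. The forecast came first, blind to every number.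

The forecaster saw a cationic palladium with a weak fourth contact, and a negative boron that made the C5-B6 bond electron-rich. It judged C5, the alpha carbon of a thiophene, to be strongly nucleophilic, with a ring able to carry positive charge during attack, and it noted that this carbon already touched the metal, leaving little reorganisation to do. The strained four-membered ring looked set for a slide of the thienyl group from boron to palladium, with B6 turning from tetrahedral to trigonal and O2-B6 shortening. Pd1-O2 was to relax into a weak dative contact from neutral boric acid, held opposite the strong donor C4. An electrophilic metal meeting a pre-aligned nucleophile promised a low barrier and a fairly early to central saddle point, with the forming bond already near its final length and the breaking bond only partly stretched. Neutralising a charge-separated metal-borate pair in the gas phase and gaining a strong metal-aryl bond made the step clearly downhill, though the thienyl opposite the phosphine and the weak hold on the acid took back part of the gain.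

Now the path itself. The potential was trained to match ωB97M-V/def2-TZVPD. I take the energy first. Values are gas-phase electronic energy, counted from the first minimum. I find a saddle point 9.7 kcal/mol above the start. The path started from a single initial conformer. On the barrier the forecaster offered 10.0 kcal/mol, which is 0.3 kcal/mol too high. The second minimum sits 8.2 kcal/mol below the first. That leaves 17.9 kcal/mol for the reverse step. The guess of -18.0 kcal/mol for end minus start came out 9.8 kcal/mol too low.

Now the bonds. The bond Pd1-C5 is completed, and C5-B6 is lost. Pd1-C5 measures 2.12 Å at the top, against 2.37 Å at the outset and 2.04 Å at the finish. For the forming bond at the transition state the guess was 2.22 Å, 0.10 Å too long. At the outset C5-B6 is 1.65 Å, at the top 2.02 Å. The forecast of 1.86 Å for the breaking bond at the transition state proved 0.16 Å too short. I check the oxygen on boron. B6-O2 moves from 1.53 Å through 1.48 Å at the top to 1.39 Å. I go round the metal next. Pd1-P3 moves from 2.31 Å at the outset to 2.35 Å at the top and to 2.40 Å at the finish. At the outset Pd1-C4 is 1.97 Å, at the top 1.98 Å, at the finish 1.96 Å. At the top the four atoms on Pd1 pair off, C5 across from P3 and O2 across from C4. At the top the angle C4-Pd1-C5 comes to 93°; it is 106° at the outset and 85° at the finish. I keep the frame in mind. This is a single step of the cycle, from a complex taken as formed.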